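Question: how does the ethynyl group of `C#Cc1cn[nH]c1` move from one ring carbon to the next, and what does the move cost along the path?

The reactant, with labels `C#[C:4][c:6]1cn[nH:8][cH:5]1`, is a five-membered ring of three carbons and two neighbouring nitrogens. The ring carbon C6 bears the ethynyl group through the alkyne carbon C4. Next to C6 sits C5, a ring carbon with one hydrogen, and C5 is in turn joined to N8, the nitrogen that carries a hydrogen. In the product `C#[C:4][C@@H:5]1[C+:6]=C[N-][NH:8]1` the ethynyl group stands on C5, which now has four single bonds, C6 is drawn with a positive charge and the other nitrogen with a negative one. Two bonds change as drawn. C4-C5 forms. C4-C6 breaks. The three atoms C4, C5 and C6 make up the three-membered ring of the transition state.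

From the structures alone a forecaster expected a very costly step. The forecaster reasoned that the ring would give up its cyclic conjugation and would separate charge with nothing around it to stabilise the charges. It thought that an alkynyl carbon should be a poor bridge between two centres. The forecaster reasoned that a product so high in energy should place the transition state close to the product side. It expected the new bond to C5 to be built while the old bond to C6 still held, since C4 would then keep some bonding throughout and no free alkynyl fragment would appear. The forecaster pictured a single continuous motion with no hidden intermediate.

Two conventions are needed for the walk along the path. For the energies, unless something else is named, an energy here is an electronic energy at B3LYP-D3(BJ)/def2-SVP in the gas phase, and a barrier is counted from the minimum at the reactant end of the path. For the bonds, charges are IAO charges and bond orders are Wiberg bond orders in the IAO basis.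

What to look at near the reactant end is the distance from C4 to each of its two ring partners: 3% into the stretch of the path in which the bonds change, the electronic energy at B3LYP-D3(BJ)/def2-SVP in the gas phase stands at 51.5 kcal/mol above the minimum at the reactant end of the path; C4-C5 is 2.08 Å long (bond order 0.09), C4-C6 is 1.44 Å long (1.09).

Where does the top of the path lie? The calculation gives that the transition state comes at 68% of the stretch of the path in which the bonds change. On that position, the blind forecast that the transition state would be late holds: judged by how far the bond changes have come, the transition state is late.

How high is it? The calculation gives a 96.6 kcal/mol barrier in electronic energy above the minimum at the reactant end of the path at B3LYP-D3(BJ)/def2-SVP in the gas phase. A single-point energy on the same geometries gives a 94.1 kcal/mol barrier in electronic energy above the minimum at the reactant end of the path at ωB97M-V/def2-TZVP//B3LYP-D3(BJ)/def2-SVP in the gas phase. On the height, the blind forecast of 72.0 kcal/mol for the barrier in electronic energy above the minimum at the reactant end of the path at B3LYP-D3(BJ)/def2-SVP in the gas phase came out 24.6 kcal/mol too low.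

Do the two bonds to C4 change in turn? According to the calculation, C4-C5 is half changed at 41% of the stretch of the path in which the bonds change, and C4-C6 is half changed at 58% of that stretch. On the sequence, the blind forecast that C4-C5 would change before C4-C6 along the path holds: along the path C4-C5 changes before C4-C6. On the course of the path as a whole, the forecast that the path would run in one stage holds: along the path the bonds change in one stage.

The same two distances are what to look at again at the product end, with the energy beside them: 99% into the stretch of the path in which the bonds change, the electronic energy at B3LYP-D3(BJ)/def2-SVP in the gas phase stands at 91.9 kcal/mol above the minimum at the reactant end of the path; C4-C5 is 1.47 Å long (bond order 1.00), C4-C6 is 2.24 Å long (0.09).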